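`CC[C:5]1=[CH:2][CH2:7][S:9](=O)(=O)[C@H:4]1C`

An ethyl group sits on C5 and a methyl group on C4 in the step `CC[C:5]1=[CH:2][CH2:7][S:9](=O)(=O)[C@H:4]1C>>CC/[C:5]([CH:2]=[CH2:7])=[CH:4]/C.O=[S:9]=O`. As drawn, from left to right, this step is a cheletropic loss of sulfur dioxide from a 3-sulfolene to a diene. The reactant `CC[C:5]1=[CH:2][CH2:7][S:9](=O)(=O)[C@H:4]1C` is a five-membered ring built from C5, C2, C7, S9 and C4. Its one carbon-carbon double bond joins C5 to C2, with the ethyl group at C5 and a single hydrogen at C2. C7 is a methylene group between C2 and S9. S9 is the sulfur of a sulfone: it bears two doubly bonded oxygens and has single bonds to C7 and C4. C4 stands between S9 and C5, bears the methyl group and one hydrogen, and is the stereocentre of the ring. Of the two carbons bonded to sulfur, C7 carries two hydrogens and C4 carries the methyl group. C5 carries no hydrogen.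

Two bonds break, C7-S9 and C4-S9, and S9 ends with its two oxygens in sulfur dioxide, `O=S=O`. No bond forms between atoms that were unbonded in the reactant: the carbon chain C7, C2, C5, C4 stays intact, the ethyl and methyl groups take no part in the bond changes, and every hydrogen stays on its carbon. C7-C2 rises to a double bond, C5-C4 rises to a double bond, and C2-C5 drops to a single bond. The diene `[CH2:7]=[CH:2]/[C:5](=[CH:4]\C)CC` is open-chain: C7 is now a terminal methylene carbon doubly bonded to C2, and C4 bears its methyl group and hydrogen on the new double bond to C5, drawn with the methyl and ethyl groups on opposite sides of it.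

Both barriers count from the reactant at its lowest located minimum, at B3LYP-D3(BJ)/def2-SVP, with geometries and harmonic frequencies of that level, as an ideal gas at 298.15 K and 1 atm; in this class one molecule passes through the saddle point. A Gibbs free energy of activation adds to the electronic barrier the changes in zero-point energy, thermal enthalpy and, times minus the temperature, entropy. In electronic energy 23.1 kcal/mol, in free energy 20.3 kcal/mol: this reaction's correction comes to -2.8 kcal/mol. By itself the entropy term is -1.1 kcal/mol: on one molecule's way to the saddle point, translation and nearly all rotation stay as they were. Over 488 counted reactions of the class: a median of -2.6 kcal/mol, -3.3 kcal/mol to -1.8 kcal/mol for four in five; here it lies inside that range. For a further reaction of the class: its electronic barrier less 2.6 kcal/mol, margin 0.8 kcal/mol: enough in at least four of five counted reactions. Here: 23.1 kcal/mol less 2.6 kcal/mol leaves 20.5 kcal/mol, against 20.3 kcal/mol computed: 0.2 kcal/mol apart, inside the margin. On the same geometries the more reliable ωB97M-V/def2-TZVP gives this step an electronic barrier of 39.0 kcal/mol.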